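The forecaster could see the two drawn structures, the list of bonds that change, and the level and medium of the calculation; no energy, no length and no bond order was in view. The reactant `c1cc([C@H:4]2[CH:5]=[CH:9][CH:2]=[CH:6]2)co1` is a cyclopentadiene whose saturated ring carbon, C4, carries both the hydrogen H4 and a furan ring attached through a ring carbon that is not next to the oxygen. C4 is joined within the five-membered ring to C5 and to C6, and each of these two carbons is drawn with a double bond to the following atom, C5 to C9 and C6 to C2. In the product `c1cc([C:4]2=[CH:5][CH:9]=[CH:2][CH2:6]2)co1` the hydrogen stands on C6. H4-C4 breaks and H4-C6 forms. The drawn double bonds move with the hydrogen: C4-C5 rises to a double bond, C5-C9 drops to a single bond, C9-C2 rises to a double bond, and C2-C6 drops to a single bond. C6 becomes the saturated carbon of the ring, and the furan ring now stands on a carbon of the diene.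

The forecaster reasoned that this is a sigmatropic hydrogen shift within the cyclopentadiene ring, and it pictured H4 bridging C4 and C6 in a cyclic array of six electrons. It reasoned that the carbon skeleton alone would leave the two sides level in energy. The furan ring was expected to conjugate with the diene once C4 belongs to it, so the product should be somewhat more stable than the reactant. The forecaster inferred that this gain would bring the barrier slightly under that of the unsubstituted parent shift. It thought that the pi system of the furan ring might also stabilise some partial positive character on the migrating hydrogen at the transition state. For the geometry, the forecaster argued that the hydrogen moves between two ring carbons of much the same kind, so both partial bonds to H4 should be stretched beyond an ordinary carbon-hydrogen bond by much the same amount. The breaking bond was expected to be slightly the shorter of the two. In position along the path the forecaster judged that the transition state would be central.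

The geometry is taken up before the energy. In the optimised structures the bond that is given up starts with H4-C4 at 1.11 Å at the reactant end of the path, and the bond that replaces it ends with H4-C6 at 1.11 Å at the product end of the path. At the saddle point the calculation places H4-C6 at 1.34 Å at the transition state. For this contact, the forecast of 1.43 Å for H4-C6 is 0.09 Å longer than the calculated value and counts as a hit. The bond on the other side of the bridging hydrogen is found with H4-C4 at 1.30 Å. The forecast of 1.40 Å for H4-C4 is 0.10 Å longer than the calculated value and counts as a hit. The motion across the saddle point is characterised by a single imaginary frequency of 1185i cm-1.

The next question is how the bonding is distributed at that geometry. A convention is needed here: by bond order is meant the Wiberg bond order in the IAO basis, by charge the IAO charge, at B3LYP-D3(BJ)/def2-SVP. The two bonds to the hydrogen have a bond order of 0.41 for H4-C6 at the transition state and a bond order of 0.45 for H4-C4. Around the carbon ring the computed values are a bond order of 1.30 for C4-C5, a bond order of 1.49 for C5-C9 and a bond order of 1.42 for C9-C2, and the remaining changing bond shows a bond order of 1.40 for C2-C6. Expressed as progress, the two forming and breaking bonds have made 47% of their change in bond order on average. The whole set of changes is described by a synchronicity of 0.94 at the transition state, and the path has a single stage. On the location of the saddle point along the path, the blind forecast that the transition state would be central holds: the saddle point is central.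

Energies come last, and their convention is fixed once: unless something else is named, an energy here is an electronic energy at ωB97M-V/def2-TZVP on geometries from B3LYP-D3(BJ)/def2-SVP in the gas phase, and a barrier is counted from the reactant at its lowest located minimum. Between the two sides the calculation finds a reaction energy of -5.6 kcal/mol in electronic energy between the separate, relaxed molecules of the two sides at ωB97M-V/def2-TZVP//B3LYP-D3(BJ)/def2-SVP in the gas phase. The climb to the saddle point comes out as a barrier in electronic energy above the reactant at its lowest located minimum at ωB97M-V/def2-TZVP//B3LYP-D3(BJ)/def2-SVP in the gas phase that comes to 24.3 kcal/mol. Set against this number, the blind forecast of 23.0 kcal/mol for the barrier in electronic energy above the reactant at its lowest located minimum at ωB97M-V/def2-TZVP//B3LYP-D3(BJ)/def2-SVP in the gas phase lies 1.3 kcal/mol under the calculated value and counts as a hit.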